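Chloro member: `O=c1o[cH:6][cH:3][cH:4][c:1]1Cl.C1CC1[C:5]#[CH:7]>>O=C1O[C@H:6]2[CH:3]=[CH:4][C@:1]1(Cl)[CH:7]=[C:5]2C1CC1`

Fluoro member: `O=c1o[cH:6][cH:3][cH:4][c:1]1F.C1CC1[C:5]#[CH:7]>>O=C1O[C@@H:6]2[CH:3]=[CH:4][C@@:1]1(F)[CH:7]=[C:5]2C1CC1`

The two reactions shown share their class: either one, taken from left to right as drawn, is a Diels-Alder reaction of a 2-pyrone with an alkyne.

Same in both: the left-hand side holds the terminal alkyne `[CH:7]#[C:5]C1CC1`, with the cyclopropyl ring on C5 and a hydrogen on C7, plus a pyrone whose ring runs C1, C4, C3, C6, then the ring oxygen and the carbonyl carbon. The right-hand side is one molecule in each case, a bridged bicycle with C1 and C6 as bridgeheads. Three two-atom bridges link them: C4 and C3, C7 and C5, and the carbonyl carbon with the ring oxygen. New on the right: C1-C7 forms and C6-C5 forms. No bond breaks as drawn, but four others change. C1-C4 and C3-C6 drop to single bonds, C4-C3 rises to a double bond, and C7-C5 is triple on the left and double on the right. The one changed group is the halogen: chlorine in the chloro member, fluorine in the fluoro member. It sits on C1 on both sides, directly on an atom whose bonds change. On the left, C1 is a pyrone ring carbon; on the right, it is a bridgehead bonded to C7, C4, the carbonyl carbon and the halogen.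

The level B3LYP-D3(BJ)/def2-SVP and the gas phase are common to the four reaction energies; one definition serves both members: right-hand side less left-hand side, taken between the separate, relaxed molecules of the two sides; structures are not part of the comparison: reactants and products are those of B3LYP-D3(BJ)/def2-SVP, and so are the harmonic frequencies; a difference of 1.0 kcal/mol or less is too close to call; above that, the lower reaction energy is the more negative or less positive one; in the free energies the temperature is 298.15 K and each molecule is an ideal gas at 1 atm; two molecules end as one in both reactions: translation and rotation are given up for vibration, a loss of entropy that the free energy counts and the electronic energy does not.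

In electronic energy, -35.7 kcal/mol is computed as the reaction energy of the chloro member, -37.9 kcal/mol as that of the fluoro member: a difference of 2.2 kcal/mol, and the fluoro member lies lower.

The chloro member has a reaction energy of -18.2 kcal/mol in free energy, the fluoro member one of -20.1 kcal/mol: the fluoro member is lower in reaction energy by 1.9 kcal/mol.

The difference, the fluoro member's reaction energy less the chloro member's, is what a formal exchange would cost or give: the fluoro member's reaction forwards together with the chloro member's backwards.

From electronic energy to free energy, +17.5 kcal/mol is the shift of the chloro member's reaction energy and +17.8 kcal/mol that of the fluoro member's; that takes the difference from -2.2 kcal/mol to -1.9 kcal/mol: a change of 0.3 kcal/mol.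

Within the class (533 counted pairs from 315 reactions), a pair's difference changes by a median of 0.6 kcal/mol, against 17.9 kcal/mol for a reaction energy alone, both as sizes; in eight pairs out of ten the change is 1.9 kcal/mol or less; ranking is possible in electronic energy for 414 pairs: in free energy the ranking comes out the same in 359, opposite in 2, too close to call in 53; that count includes this pair.

On a further pair from this class, take the difference as it stands in electronic energy and use that value in free energy: eight pairs out of ten stay within 1.9 kcal/mol; of the 414 ranked pairs the ranking survives in 359; for a single reaction energy the median shift is 17.9 kcal/mol, two times the difference's 0.6 kcal/mol or more; agreement between the two settings is counted; the accuracy of the harmonic treatment is a separate matter.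

The rule, applied to this pair, misses by 0.3 kcal/mol, within the 1.9 kcal/mol allowed; in electronic energy as in free energy, the lower reaction energy belongs to the fluoro member.

How often such an estimate holds was counted on some computed cases of the class; for further cases it may hold less often.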